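A synthetic chemist reads the drawings first: `C/[C:6](N)=[C:1](/C)N[CH:7]=O` and `C/[C:6](O)=[C:1](/C)N[CH:7]=O`. In both, C1 carries a methyl group and the nitrogen that bears the formyl group, while C6 carries a methyl group and the group that varies. That group is amino in one member and hydroxy in the other, and it stands directly on C6, an atom that gains a bond in this step. C7-H7 breaks and C6-H7 forms, which moves the formyl hydrogen H7 from C7 over to C6. C1-C7 forms as well, closing a three-membered ring of C1, the nitrogen and C7, and C1-C6 drops to a single bond.

The forecaster reasoned that both groups would push electron density through the double bond onto C1. It thought nitrogen would give up its lone pair more willingly than oxygen. A C1 with more electron density should reach C7 more easily. The forecaster pictured the hydrogen shift as hydride-like, and it reasoned that a strong donor on C6 would steady the positive character left there. The forecaster expected the amino member to have the lower barrier, and it judged that the gap would come mainly from stronger donation by nitrogen into the forming bond and the charge developing at C6.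

Energies are given in electronic energy at ωB97M-V/def2-TZVP//B3LYP-D3(BJ)/def2-SVP in the gas phase, unless something else is named, and a barrier is counted from the minimum at the reactant end of the path. The blind forecast that the amino member would have the lower barrier holds: the barrier in electronic energy above the minimum at the reactant end of the path at ωB97M-V/def2-TZVP//B3LYP-D3(BJ)/def2-SVP in the gas phase for the amino member, 88.7 kcal/mol, is lower than that for the hydroxy member, 91.4 kcal/mol. On the size of the gap, the blind forecast of 3.0 kcal/mol for the gap by which the amino member would lie below the other, both barriers taken in electronic energy above the minimum at the reactant end of the path at ωB97M-V/def2-TZVP//B3LYP-D3(BJ)/def2-SVP in the gas phase, came out 0.3 kcal/mol too large, which counts as a hit. Going from the amino group to the hydroxy group on C6, the barrier in electronic energy above the minimum at the reactant end of the path at ωB97M-V/def2-TZVP//B3LYP-D3(BJ)/def2-SVP in the gas phase of the hydroxy member lies 2.7 kcal/mol above that of the amino member.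

Now the two transition states. By bond order is meant the Wiberg bond order in the IAO basis, by charge the IAO charge, at B3LYP-D3(BJ)/def2-SVP. The transition state is central in both members.

The varied group stands on C6. The bonds to ask about next are C6-H7, which ends on that carbon, and C7-H7, which gives up the same hydrogen. The two members are about the same in the share of its change in bond order that C6-H7 has made, the share of its change in bond order that C7-H7 has made and the charge on C7, all at the transition state. Then comes C1-C7, the bond that closes the ring. The share of its change in bond order that C1-C7 has made at the transition state of the amino member, 82%, is larger than that at the transition state of the hydroxy member, 75%. Within each member, this bond can be set against the other two. At the transition state of the amino member, C1-C7 is further along than C6-H7, and C1-C7 is further along than C7-H7 at the transition state of the amino member. C1-C7 is further along than C6-H7 at the transition state of the hydroxy member, and at the transition state of the hydroxy member, C7-H7 is less advanced than C1-C7.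

Now the charges, beginning with the carbon that carries the varied group. The charge on C6 at the transition state of the hydroxy member, 0.29 e, is more positive than that at the transition state of the amino member, 0.20 e. On the moving hydrogen, the charge on H7 at the transition state of the amino member, -0.01 e, is more negative than that at the transition state of the hydroxy member, 0.02 e.

Then the end of the step, where the three-membered ring stands complete. The reaction energy in electronic energy between the minima at the two ends of the path at ωB97M-V/def2-TZVP//B3LYP-D3(BJ)/def2-SVP in the gas phase for the amino member, 26.6 kcal/mol, is higher than that for the hydroxy member, 25.0 kcal/mol.

One more pair of numbers remains. The calculation also gives a barrier for the amino member of 88.5 kcal/mol in electronic energy above the minimum at the reactant end of the path at B3LYP-D3(BJ)/def2-SVP in the gas phase. Beside it stands a barrier for the hydroxy member of 92.0 kcal/mol in electronic energy above the minimum at the reactant end of the path at B3LYP-D3(BJ)/def2-SVP in the gas phase.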